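Look at the reactant as drawn, `[H]/N=[C:3](\[C:2]#[N:8])[O:4]CC`, and ask what sits on the reacting atoms. C3 carries three things: an imine nitrogen with its hydrogen, the ethoxy oxygen O4, and the cyano carbon C2. C2 is triply bonded to N8, the end of the chain. Now look at the product, `CC[O:4][N:8]=[C:2]=[C:3]=N`. The ethoxy group hangs on N8, and the chain is drawn with cumulated double bonds from N8 through C2 and C3 to the other nitrogen. What has to happen? O4-C3 breaks and O4-N8 forms. O4, C3, C2 and N8 are the four reacting atoms, so the transition state holds a ring of four atoms.

What would you expect from the structures alone? A forecaster who saw no number reasoned that closing four atoms into a ring should be costly. It reasoned that the cyano group would have to leave its straight line for N8 to reach O4. The forecaster argued that the old carbon-oxygen bond should be hard to give up and that the new nitrogen-oxygen bond should pay little back. The forecaster therefore expected a steep barrier. The forecaster judged that the product should lie above the reactant in energy, so it expected a late transition state. On the sequence, the forecaster thought that O4-C3 would have to loosen for the oxygen to get near N8 at all. It expected O4-C3 to change before O4-N8, and it expected a stretch with the old bond gone and the new one still unmade. That should give the path two stages through a single transition state.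

Now walk the path. Two conventions come in here. For the energies, the level is B3LYP-D3(BJ)/def2-SVP in the gas phase and the energies are given in electronic energy, unless something else is named; a barrier is counted from the minimum at the reactant end of the path. For the bonds, bond orders are Wiberg bond orders in the IAO basis and charges are IAO charges.

Where does the oxygen stand in the middle of its journey? Watch its two distances, one to C3 and one to N8: at 49% of the stretch of the path in which the bonds change the electronic energy at B3LYP-D3(BJ)/def2-SVP in the gas phase is 96.2 kcal/mol above the minimum at the reactant end of the path, with O4-N8 at 2.01 Å (bond order 0.33), O4-C3 at 1.98 Å (0.51).

Where is the top? The calculation places it as follows: the transition state lies at 64% of the stretch of the path in which the bonds change. On the position, the blind forecast that the transition state would be late holds: judged by how far the bond changes have come, the transition state is late.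

How high is that top? The calculation gives a barrier of 100.6 kcal/mol in electronic energy above the minimum at the reactant end of the path at B3LYP-D3(BJ)/def2-SVP in the gas phase. With the second functional on the same geometries the calculation gives a barrier of 107.4 kcal/mol in electronic energy above the minimum at the reactant end of the path at ωB97M-V/def2-TZVP//B3LYP-D3(BJ)/def2-SVP in the gas phase. On the height, the blind forecast of 58.0 kcal/mol for the barrier in electronic energy above the minimum at the reactant end of the path at B3LYP-D3(BJ)/def2-SVP in the gas phase came out 42.6 kcal/mol too low.

Go on past the top and look again at the same two distances around the oxygen: at 76% of the stretch of the path in which the bonds change the electronic energy at B3LYP-D3(BJ)/def2-SVP in the gas phase is 98.5 kcal/mol above the minimum at the reactant end of the path, with O4-N8 at 1.71 Å (bond order 0.72), O4-C3 at 2.21 Å (0.19).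

Which of the two bonds moves when? On the sequence, the blind forecast that O4-C3 would change before O4-N8 along the path has the numbers leaning in its favour: the bond orders put O4-C3 ahead, though not by enough on every measure for a firm call. And how many stages does the path have? On the shape, the forecast that the path would run in two stages does not hold: the path has a single stage.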